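`CC1(C)C[C@H:1]2[N:2]=[N:9][C@@H:4]1[CH:7]=[N:3]2>>CC1(C)C[CH:1]=[N:3][CH:7]=[CH:4]1.[N:9]#[N:2]`

`CC(=O)N(C)[C@]1(C)C[C@@H:1]2[N:2]=[N:9][C@H:4]1[CH:7]=[N:3]2>>CC(=O)N(C)[C@]1(C)C[CH:1]=[N:3][CH:7]=[CH:4]1.[N:9]#[N:2]`

One class holds both reactions shown: taken from left to right as drawn, either one is a retro-Diels-Alder loss of dinitrogen from the bridged adduct of an azine and an alkene or allene.

Both members share the same core on the left-hand side: a bridged bicycle with C1 and C4 as its bridgeheads and three two-atom bridges between them. One bridge is N2 and N9, double-bonded to each other. Another is N3 and C7, also double-bonded. The third is a methylene carbon on C1 and, on C4, a ring carbon that carries no hydrogen. The right-hand side of each reaction holds two molecules, and one of them is dinitrogen. The other is a six-membered ring with one nitrogen in it.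

C4-N9 and N2-C1 break in both reactions. C1-N3 and C4-C7 rise to double bonds, N3-C7 drops to a single bond, and N9-N2 rises to a triple bond.

The one changed group stands on the ring carbon bonded to C4. In the methyl member that carbon bears two methyl groups. In the acetyl(methyl)amino member it bears one methyl group and the acetyl(methyl)amino group, attached through its nitrogen. On both sides of the reaction the changed group sits next to C4, and the methylene carbon lies between its ring carbon and C1.

The structures of reactants and products were optimised once, at B3LYP-D3(BJ)/def2-SVP, and their harmonic frequencies come from that level too; a reaction energy is, for both members, the difference between the separate, relaxed molecules of the two sides, left-hand side subtracted from right-hand side; lower means more negative or less positive, and a lower member is named only where the two differ by more than 1.0 kcal/mol; only the kind of energy changes; level and medium stay B3LYP-D3(BJ)/def2-SVP and the gas phase; the zero-point-corrected energy of a molecule is its electronic energy together with what its harmonic vibrations hold at absolute zero.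

The reaction energies in electronic energy are -30.6 kcal/mol (the methyl member) and -29.1 kcal/mol (the acetyl(methyl)amino member): a difference of 1.5 kcal/mol, and the methyl member lies lower.

For the reaction energy in the zero-point-corrected energy the calculation returns -35.1 kcal/mol for the methyl member and -33.7 kcal/mol for the acetyl(methyl)amino member; the methyl member's reaction energy is the lower of the two, by 1.4 kcal/mol.

The difference, the acetyl(methyl)amino member's reaction energy less the methyl member's, is what a formal exchange would cost or give: the acetyl(methyl)amino member's reaction forwards together with the methyl member's backwards.

On going from electronic energy to the zero-point-corrected energy the reaction energy of the methyl member shifts by -4.5 kcal/mol, the one of the acetyl(methyl)amino member by -4.6 kcal/mol; the difference reads +1.5 kcal/mol in electronic energy and +1.4 kcal/mol in the zero-point-corrected energy and so changes by 0.1 kcal/mol.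

Within the class (416 counted pairs from 385 reactions), a reaction energy shifts by 4.1 kcal/mol in the median, a difference by 0.1 kcal/mol (sizes only); eight in ten differences change by 0.2 kcal/mol at most; of 191 pairs with a lower member in electronic energy, that member is still the lower in the zero-point-corrected energy in 183, the other one in none, and the call is too close in 8; this pair was itself counted for the class.

For a pair of the class that was not counted, the difference in electronic energy serves as the estimate in the zero-point-corrected energy, to within 0.2 kcal/mol eight times out of ten; the ranking is kept in 183 of 191 ranked pairs; one reaction energy alone shifts by 4.1 kcal/mol in the median, at least double the 0.1 kcal/mol of a difference; the accuracy of the harmonic treatment is not what these counts test.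

Carried over unchanged, this pair's difference would be off by 0.1 kcal/mol, within the 0.2 kcal/mol allowed; the ranking is the same both times: the methyl member lies lower in electronic energy and in the zero-point-corrected energy.

How often such an estimate holds was counted on some computed cases of the class; for further cases it may hold less often.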